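Start with the bonds, and read them off the reaction as drawn: `C[C@:7]1(c2cc(F)cc(F)c2)[CH:8]=[CH:6][O:2]1>>C/[C:7](c1cc(F)cc(F)c1)=[CH:8]/[CH:6]=[O:2]`. On the left you have a four-membered ring holding one oxygen and three carbons. Go round it: O2 is joined to C7 and to C6, a double bond links C6 and C8, and C8 is joined to C7. On the right the ring is gone and you have an open chain. What has to happen? O2-C7 breaks. O2-C6 rises to a double bond. C8-C7 rises to a double bond. C6-C8 drops to a single bond. That makes four bonds to follow, and no pair of atoms that stands apart on the left is bonded on the right.

Now check this atom by atom. On the left, O2 has two neighbours; on the right it has one, and it has become the oxygen of a carbonyl group on C6. C7 has four neighbours on the left: O2, C8, a methyl group and a difluorophenyl group. On the right it has three. The methyl group and the difluorophenyl group stay on C7 on both sides, and the fluorines stay on their ring.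

The step drawn here, read from left to right, is a four-electron ring opening of a 2H-oxete.

What do you want to know about it? How high is the barrier? Where along the path does the transition state lie? And in how many stages do the bonds change?

You need two conventions for the walk. The level is B3LYP-D3(BJ)/def2-SVP in the gas phase and the energies are given in electronic energy, unless something else is named; a barrier is counted from the minimum at the reactant end of the path. The bond orders are of Wiberg's kind, in the IAO basis.

Now walk the path from the reactant end. Keep your eye on O2-C7, the bond that breaks. 28% into the stretch of the path in which the bonds change, the electronic energy at B3LYP-D3(BJ)/def2-SVP in the gas phase stands at 13.4 kcal/mol above the minimum at the reactant end of the path; O2-C7 is 1.74 Å long (bond order 0.74).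

Stay with this bond. When does it reach the middle of its change? O2-C7 reaches half of its change at 62% of the stretch of the path in which the bonds change.

And where is the top of the climb? The transition state lies at 68% of that stretch. Judged by how far the bond changes have come, the transition state is central.

How high is that saddle point? This step carries a barrier in electronic energy above the minimum at the reactant end of the path at B3LYP-D3(BJ)/def2-SVP in the gas phase that comes to 22.3 kcal/mol, and beside it stands a barrier in electronic energy above the minimum at the reactant end of the path at ωB97M-V/def2-TZVP//B3LYP-D3(BJ)/def2-SVP in the gas phase that comes to 26.9 kcal/mol.

How many stages, then? Along the path the bonds change in one stage.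

Now take the far side of the saddle point, and look once more at O2-C7. 97% into the stretch of the path in which the bonds change, the electronic energy at B3LYP-D3(BJ)/def2-SVP in the gas phase stands at 15.4 kcal/mol above the minimum at the reactant end of the path; O2-C7 is 2.29 Å long (bond order 0.13). At 97% of that stretch the path is not yet at its end: the energy there lies 40.9 kcal/mol above the minimum at the product end of the path. The step has a reaction energy in electronic energy between the minima at the two ends of the path at B3LYP-D3(BJ)/def2-SVP in the gas phase that comes to -25.5 kcal/mol.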